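Seeing `c1cc(ccc1F)/[C:2](C)=[NH+:6]/c1nc(N)nc2nc(cnc12)SN.[cH:3]1[c:5](C)[nH:4]cc1.P(=O)([O-])(Oc1ccccc1)Oc1ccccc1>>c1(ccc(cc1)[C@:2](C)([C@H:3]1[C:5](=[NH+:4]C=C1)C)[NH:6]c1nc(nc2c1ncc(SN)n2)N)F.c1c(OP(Oc2ccccc2)(=O)[O-])cccc1`, the forecaster reasoned that the ring carbon C3 of the pyrrole should attack the protonated ketimine carbon C2. The step is an addition of an indole or pyrrole to an iminium ion, with a phosphate beside both. The forecaster expected the diphenyl phosphate to stay tightly paired with the hydrogen on N6. It thought that this pairing should temper the electrophilicity of C2. Several further features were expected to raise the barrier. The forecaster argued that a beta position like C3 should be less nucleophilic than the free alpha position. It reasoned that the ring cation formed by this attack should be stabilised less extensively than after alpha attack. The ring should also give up its special stabilisation, with no proton removed in this step to make up for it. A quaternary centre should have to form at C2 beside a substituted ring carbon, and that should add to the cost. Other features were expected to lower the barrier. The forecaster reasoned that the electron-poor fused ring on N6 should make the iminium strongly electrophilic. It assumed that a contact between the phosphate and the hydrogen on N4 should build electron density in the pyrrole. It reasoned that the anion should stay close, so that no net separation of opposite ions should arise. The forecaster concluded that the lost ring stabilisation should place the transition state somewhat late. It judged that these opposing features should balance at one estimate for the barrier and one length for C2-C3 at the transition state.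

The source of both geometries and energies is a neural network potential named OrbMol v2. Gas-phase electronic energy is meant, counted from the reactant-side minimum, unless said otherwise; at the reactant end the molecules lie together as one complex. The computation yields a barrier of 7.8 kcal/mol. The blind guess of 15.0 kcal/mol for the barrier proved 7.2 kcal/mol too high. The same step has a -2.5 kcal/mol reaction energy, between the path's two minima, where the products remain together as an ion pair. One initial conformer stands behind the barrier.

In the drawn product C2 carries the methyl group, the fluorophenyl ring, N6 and C3, and N4 bears the formal positive charge. Wiberg bond orders stem from GFN2-xTB. The saddle point shows C2-C3 with a bond order of 0.30 at the saddle point. Further bonds there show C2-N6 with a bond order of 1.27, C3-C5 with a bond order of 1.27 and C5-N4 with a bond order of 1.39. The new bond appears in the product as C2-C3 at 1.61 Å at the product end of the path. The optimised saddle point has C2-C3 at 2.22 Å in the transition structure. The guess of 2.10 Å for C2-C3 proved 0.12 Å too short. The potential was built to copy ωB97M-V with def2-TZVPD. A fit to DFT on like steps raised the energy of the saddle point by four tenths of a kcal/mol.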